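Question: in `C[Si](C)(C)C[C:6]1=[CH:3][CH2:9]O[CH2:8]1>>C[Si](C)(C)C[c:6]1[cH:3][cH:9]o[cH:8]1.[H][H]`, what must happen for H9-H8 to form, with H9-C9 and C8-H8 breaking, and what barrier does the step carry? The step drawn here, read from left to right, is a loss of dihydrogen from a five-membered ring (a 1,4-elimination across the ring). The reactant `C[Si](C)(C)C[C:6]1=[CH:3][CH2:9]O[CH2:8]1` is a five-membered ring of four carbons and one oxygen, with its one double bond between C3 and C6. C9 and C8 are the two ring carbons bonded to the oxygen, and each carries two hydrogens: H9 is one of the pair on C9, H8 one of the pair on C8. C3 bears one hydrogen. C6 bears a trimethylsilylmethyl group, whose methylene carbon joins the ring to silicon. H9 and H8 leave the two carbons that flank the oxygen and bond to each other in dihydrogen, `[H][H]`. In the ring, C3-C6 drops to a single bond, C9-C3 rises to a double bond and C6-C8 rises to a double bond. The product `C[Si](C)(C)C[c:6]1[cH:3][cH:9]o[cH:8]1` is a furan with two ring double bonds, and C9 and C8 now bear one hydrogen each. Gas phase, electronic energies, barriers from the reactant at its lowest located minimum; the geometries come from B3LYP-D3(BJ)/def2-SVP. -1.5 kcal/mol: by so much this step's barrier moves from M06-2X/def2-TZVP, 54.9 kcal/mol, to ωB97M-V/def2-TZVP, 53.4 kcal/mol. The median move among 266 steps of its class computed alike is -1.1 kcal/mol; between -1.7 kcal/mol and -0.9 kcal/mol fall eight of ten moves: this step lies inside that span. The ωB97M-V/def2-TZVP barrier of a next step computed alike is estimated from its M06-2X/def2-TZVP barrier by adding the class's median, and 0.6 kcal/mol is the allowance: of the steps counted, eight of ten or more bear that out. Left as it stands, this step's 54.9 kcal/mol at M06-2X/def2-TZVP lies 1.5 kcal/mol from its barrier at ωB97M-V/def2-TZVP; with the median added the sum reads 53.8 kcal/mol and misses by 0.4 kcal/mol: within the allowance. The 266 steps counted include this step.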